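Three groups sit on the reacting atoms of `CCC[C@@H:9](C)[C:1](=O)[CH:3]=[N+:6]=[N-:4]>>CCC[C@@H:9](C)[CH:3]=[C:1]=O.[N:6]#[N:4]`: a carbonyl group at C1, a diazo group at C3, and a branched alkyl group attached through C9. The step drawn here, read from left to right, is a Wolff rearrangement.

The reactant `CCC[C@@H:9](C)[C:1](=O)[CH:3]=[N+:6]=[N-:4]` is one neutral molecule. C1 is the carbonyl carbon, and its two carbon neighbours are C9 and C3. C3 carries one hydrogen and is joined to N6 by a double bond as drawn. N6 bears a formal positive charge. N4, the terminal nitrogen, bears a formal negative charge and is joined to N6 by a double bond. C9 carries a methyl group, a propyl chain and one hydrogen, and it is drawn as a stereocentre on both sides of the arrow.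

Two molecules stand on the right: the ketene `CCC[C@@H:9](C)[CH:3]=[C:1]=O` and dinitrogen `[N:6]#[N:4]`. Two bonds break in this step. C9-C1 breaks, which takes the alkyl group off the carbonyl carbon. C3-N6 breaks, which separates the two nitrogen atoms from the carbon skeleton. One bond forms: C9-C3 is the new bond, and it joins the alkyl group to the carbon that carried the diazo group. C1-C3, a single bond in the reactant, rises to a double bond. N6-N4, drawn double in the reactant, is drawn triple in dinitrogen, and neither nitrogen bears a formal charge there. In the ketene, C3 now bears C9, one hydrogen and C1, while C1 bears C3 and the oxygen alone. The carbon-oxygen bond at C1 is drawn double on both sides, and the bonds from C9 to its methyl group, propyl chain and hydrogen stand outside the list of changes.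

Counted from the reactant at its lowest located minimum; in this class one molecule passes through the saddle point; all at B3LYP-D3(BJ)/def2-SVP, geometries and harmonic frequencies too, as an ideal gas at 298.15 K and 1 atm. A Gibbs free energy of activation adds to the electronic barrier the changes in zero-point energy, thermal enthalpy and, times minus the temperature, entropy. This reaction's barrier: 42.2 kcal/mol in electronic energy, 38.9 kcal/mol in free energy; the correction is -3.3 kcal/mol. The entropy term alone comes to -0.4 kcal/mol: a single molecule keeps its translation and nearly all its rotation on the way to the saddle point. 104 reactions of the class are counted: their median correction is -4.9 kcal/mol, and four of five run from -5.6 kcal/mol to -3.6 kcal/mol; here it lies over that range. Among these reactions a correction of -4.9 kcal/mol brought the electronic barrier to the one in free energy, within a margin of 1.3 kcal/mol, in at least four cases in five. Here: 42.2 kcal/mol less 4.9 kcal/mol leaves 37.3 kcal/mol, against 38.9 kcal/mol computed: 1.6 kcal/mol apart, outside the margin. With the geometries unchanged, a better level, ωB97M-V/def2-TZVP, gives this step an electronic barrier of 33.9 kcal/mol.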